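`C1=[C:7]([N:9]=[C:3]2CC2)[CH2:5]1`

Let us start with the ring in which the bonds change: C5, C7, N9 and C3, a ring of four atoms at the saddle point. We draw the reactant as `C1=[C:7]([N:9]=[C:3]2CC2)[CH2:5]1`. C7 is a ring carbon of the cyclopropene and carries N9. N9 is doubly bonded to C3, and C3 belongs to the cyclopropane ring. C5 is the methylene carbon of the cyclopropene, attached to C7.

Now the product, `C1=[C:7]=[N:9][C:3]2(CC2)[CH2:5]1`. The methylene carbon has changed partners. C5-C7 breaks. C5-C3 forms. C3-N9 drops to a single bond, and C7-N9 rises to a double bond. C3 keeps its cyclopropane and becomes the spiro atom, shared with a five-membered ring that now holds the nitrogen. So a carbon migrates from one end of the three-atom chain to the other, and the small unsaturated ring opens as it goes.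

The saddle point and the minima on both sides of it were optimised at B3LYP-D3(BJ)/def2-SVP, and the other two levels are single points on those structures. Here is what we want to ask. How high is the climb to this saddle point? How much does that number move when we change the level? And which way does it move?

Before any energy goes on the board, our convention: energies are given in electronic energy at B3LYP-D3(BJ)/def2-SVP in the gas phase, unless something else is named, and a barrier is counted from the minimum at the reactant end of the path.

We take the shifts before the heights, one level after another. For the migration of C5, going from B3LYP-D3(BJ)/def2-SVP to M06-2X/def2-TZVP//B3LYP-D3(BJ)/def2-SVP, in electronic energy in the gas phase, moves the barrier, counted from the minimum at the reactant end of the path, by 1.0 kcal/mol, which counts as about the same. Then the third level: going from B3LYP-D3(BJ)/def2-SVP to ωB97M-V/def2-TZVP//B3LYP-D3(BJ)/def2-SVP, in electronic energy in the gas phase, lowers the barrier, counted from the minimum at the reactant end of the path, by 1.5 kcal/mol.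

With the shifts written down, we put the heights beside them in the same order of levels. For this step, the barrier in electronic energy above the minimum at the reactant end of the path in the gas phase, always with the saddle point and the minima on both sides as optimised at B3LYP-D3(BJ)/def2-SVP, comes to 53.4 kcal/mol at B3LYP-D3(BJ)/def2-SVP, 52.4 kcal/mol at M06-2X/def2-TZVP and 52.0 kcal/mol at ωB97M-V/def2-TZVP.

That leaves the two ends of the path, and where the product minimum lies relative to the reactant minimum. At the level of the geometry, the calculation gives a reaction energy of 14.1 kcal/mol in electronic energy between the minima at the two ends of the path at B3LYP-D3(BJ)/def2-SVP in the gas phase. Next on the board comes a reaction energy of 17.2 kcal/mol in electronic energy between the minima at the two ends of the path at M06-2X/def2-TZVP//B3LYP-D3(BJ)/def2-SVP in the gas phase. The third entry for this ring opening is a reaction energy of 11.8 kcal/mol in electronic energy between the minima at the two ends of the path at ωB97M-V/def2-TZVP//B3LYP-D3(BJ)/def2-SVP in the gas phase.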